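On the left stand two molecules. In `C/[CH:5]=[CH:3]\C` the double bond joins C5 and C3, and each of these two carbons bears one methyl group and one hydrogen. In `C/[CH:6]=[N:7]\N` the double bond joins C6 and N7: C6 bears a methyl group and the hydrogen H6, and N7 bears an amino group. On the right stands one molecule, `C/[C-:6]=[N+:7](\N)[CH:5](C)[CH2:3]C`. There C5 and C3 each still bear their methyl group, N7 still bears its amino group, and C6 still bears its methyl group.

Bond orders are Wiberg bond orders in the IAO basis. Set the two sides against each other and the changes can be read off. H6 sits on C6 on the left and on C3 on the right, and N7 has C5 as a new neighbour. C6-H6 breaks. H6-C3 forms, and N7-C5 forms as well. C5-C3 drops to a single bond. On the right, C6 is drawn with a negative formal charge and N7 with a positive one.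

Now the path, from the reactant end to the product end. Barriers are counted from the complex of the two partners; unless something else is named they are given in electronic energy, in the gas phase, at B3LYP-D3(BJ)/def2-SVP. The bonds to look at are H6-C3, N7-C5 and C6-H6. At 2% of the stretch of the path in which the bonds change the electronic energy at B3LYP-D3(BJ)/def2-SVP in the gas phase is 18.4 kcal/mol above the complex of the two partners, with H6-C3 at 2.21 Å (bond order 0.03), N7-C5 at 2.25 Å (0.09), C6-H6 at 1.10 Å (0.90).

The path runs in one stage. Where on that path does the transition state lie? The transition state lies at 48% of the stretch of the path in which the bonds change, and judged by how far the bond changes have come, the transition state is central.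

How high does it stand? The computed climb comes to a 49.6 kcal/mol barrier in electronic energy above the complex of the two partners at B3LYP-D3(BJ)/def2-SVP in the gas phase. Beside this stands a 54.6 kcal/mol barrier in electronic energy above the complex of the two partners at ωB97M-V/def2-TZVP//B3LYP-D3(BJ)/def2-SVP in the gas phase.

Two of the changing bonds share the atom H6. Do C6-H6 and H6-C3 change together or one after the other? Along the path C6-H6 and H6-C3 change together.

Where does each of the two reach the midpoint of its change? C6-H6 reaches half of its change at 46% of the stretch of the path in which the bonds change, and H6-C3 reaches half of its change at 47% of that stretch.

And how do the two stand at the transition state? At the transition state, C6-H6 and H6-C3 are about equally far along.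

The remaining new bond, N7-C5, joins the two molecules. Where does it reach the midpoint of its change? N7-C5 reaches half of its change at 49% of the stretch of the path in which the bonds change.

The bonds to look at once more are H6-C3, N7-C5 and C6-H6. At 50% of the stretch of the path in which the bonds change the electronic energy at B3LYP-D3(BJ)/def2-SVP in the gas phase is 49.5 kcal/mol above the complex of the two partners, with H6-C3 at 1.28 Å (bond order 0.56), N7-C5 at 1.95 Å (0.47), C6-H6 at 1.54 Å (0.35).

The point at 50% of that stretch is not the path's end: its energy stands 26.3 kcal/mol above the minimum at the product end of the path. The calculation finds a reaction energy of 23.2 kcal/mol in electronic energy between the minima at the two ends of the path at B3LYP-D3(BJ)/def2-SVP in the gas phase.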